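Next to the reacting atoms the drawing carries a methoxymethyl group and a methyl group on selenium: `COC[CH2:4][CH2:3][Se@@:5](C)=[O:6]>>COC[CH:4]=[CH2:3].C[Se:5][OH:6]`. As drawn, from left to right, this step is a selenoxide syn elimination. The reactant `COC[CH2:4][CH2:3][Se@@:5](C)=[O:6]` is an open-chain selenoxide: Se5 holds O6 by a double bond, a methyl group and C3, and is drawn with a defined configuration. C3 is a methylene carbon joined to C4, another methylene carbon, which bears H4 and the methoxymethyl group. H4 passes from C4 to O6: the H4-C4 bond breaks and the H4-O6 bond forms. The C3-Se5 bond breaks as well. C4-C3 rises to a double bond, and Se5-O6 drops to a single bond. At the saddle point H4, C4, C3, Se5 and O6 form a ring of five atoms. The products are the alkene `[CH2:3]=[CH:4]COC`, with the methoxymethyl group on C4, and `C[Se:5][OH:6]`, in which Se5 carries the methyl group and a hydroxyl group made of O6 and the former H4. The barriers told here are electronic energies, all at B3LYP-D3(BJ)/def2-SVP; every structure stays as optimised in the gas phase; a solvent model changes the energy alone; the zero of every barrier is the reactant at its lowest located minimum. This step's barrier is 22.5 kcal/mol in a conductor-like polarizable continuum model of acetonitrile and 22.1 kcal/mol in the SMD (solvation model based on density) continuum model of acetonitrile; the shift with the change of model is -0.4 kcal/mol. Across the 148 steps counted in this class, a median shift of -0.4 kcal/mol is found, and a span of -0.7 kcal/mol to -0.1 kcal/mol for eight of ten; this step belongs to those counted and lies within that span. Turning to a further step of this class, the class's rule gives that step's barrier in the SMD model of acetonitrile as the one in the conductor-like model of acetonitrile less 0.4 kcal/mol; the margin on that is 0.3 kcal/mol (so far does the span reach from its median); such a margin leaves each model's own error aside; at 0.3 kcal/mol the margin is over half of the median's 0.4 kcal/mol: the rule says which way the barrier shifts rather than how far. Put to this step, the rule gives 22.5 kcal/mol less 0.4 kcal/mol, or 22.1 kcal/mol: to the tenth the barrier computed in the SMD model of acetonitrile; with nothing taken off the gap would be 0.4 kcal/mol.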